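The bonds to be made and broken in `CC(C)[C:9]1=[CH:5][CH2:1][CH:3]=[C:8](C)[CH2:10]1>>CC(C)[c:9]1[cH:5][cH:1][cH:3][c:8](C)[cH:10]1.[H][H]` are three: H1-H10 forms, while H1-C1 and C10-H10 break. The step drawn here, read from left to right, is a loss of dihydrogen from a cyclohexa-1,4-diene to an arene. In the drawing, the six-membered ring of the reactant `C[C:8]1=[CH:3][CH2:1][CH:5]=[C:9](C(C)C)[CH2:10]1` carries two saturated carbons, C1 and C10, which stand opposite each other in the ring. Each of them keeps one hydrogen and gives up the other. The ring double bonds C9-C5 and C3-C8 connect the two saturated carbons on either side, with the isopropyl group on C9 and the methyl group on C8. The ring ends as the arene `C[c:8]1[cH:3][cH:1][cH:5][c:9](C(C)C)[cH:10]1`, and H1 and H10 leave as one molecule.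

Several questions are open for this one saddle point. How high does it stand above the reactant? How many values can be quoted as its barrier, and how far apart do they lie? Does a continuum medium around the molecule move the value? An answer needs a convention: the level is ωB97M-V/def2-TZVP//B3LYP-D3(BJ)/def2-SVP in the gas phase and the energies are given in electronic energy, unless something else is named; a barrier is counted from the reactant at its lowest located minimum. For the departure of H1 and H10 from the ring, the calculation arrives at a 50.0 kcal/mol barrier in electronic energy above the reactant at its lowest located minimum at ωB97M-V/def2-TZVP//B3LYP-D3(BJ)/def2-SVP in the gas phase.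

The geometries can stay as they are while the energy is evaluated by other methods. Side by side, the barrier in electronic energy above the reactant at its lowest located minimum in the gas phase, always with the saddle point and the minima on both sides as optimised at B3LYP-D3(BJ)/def2-SVP, comes to 46.2 kcal/mol at B3LYP-D3(BJ)/def2-SVP, 51.3 kcal/mol at B3LYP/6-31G(d), 52.1 kcal/mol at M06-2X/6-31G(d), 46.2 kcal/mol at PBE0-D3(BJ)/def2-TZVP and 50.0 kcal/mol at ωB97M-V/def2-TZVP. Three of these values can be set beside the value from the optimisation itself. Going from B3LYP-D3(BJ)/def2-SVP to B3LYP/6-31G(d)//B3LYP-D3(BJ)/def2-SVP, in electronic energy in the gas phase, raises the barrier, counted from the reactant at its lowest located minimum, by 5.1 kcal/mol. Likewise, going from B3LYP-D3(BJ)/def2-SVP to M06-2X/6-31G(d)//B3LYP-D3(BJ)/def2-SVP, in electronic energy in the gas phase, raises the barrier, counted from the reactant at its lowest located minimum, by 5.9 kcal/mol. In the third case, going from B3LYP-D3(BJ)/def2-SVP to PBE0-D3(BJ)/def2-TZVP//B3LYP-D3(BJ)/def2-SVP, in electronic energy in the gas phase, moves the barrier, counted from the reactant at its lowest located minimum, by 0.0 kcal/mol, which counts as about the same.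

The calculation also places the step in two continuum media, each under two models. For the first medium, going from the gas phase to a conductor-like polarizable continuum model of acetonitrile at B3LYP-D3(BJ)/def2-SVP, in electronic energy, moves the barrier, counted from the reactant at its lowest located minimum, by 0.5 kcal/mol, which counts as about the same, and going from the gas phase to the SMD (solvation model based on density) continuum model of acetonitrile at B3LYP-D3(BJ)/def2-SVP, in electronic energy, moves the barrier, counted from the reactant at its lowest located minimum, by 0.2 kcal/mol, which counts as about the same. For the second medium, going from the gas phase to a conductor-like polarizable continuum model of toluene at B3LYP-D3(BJ)/def2-SVP, in electronic energy, moves the barrier, counted from the reactant at its lowest located minimum, by 0.3 kcal/mol, which counts as about the same, and going from the gas phase to the SMD (solvation model based on density) continuum model of toluene at B3LYP-D3(BJ)/def2-SVP, in electronic energy, moves the barrier, counted from the reactant at its lowest located minimum, by 0.1 kcal/mol, which counts as about the same.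

There remains the question of where the step leads, with dihydrogen `[H][H]` beside the arene. The path shows a reaction energy in electronic energy between the minima at the two ends of the path at B3LYP-D3(BJ)/def2-SVP in the gas phase that comes to -1.7 kcal/mol. The step has a reaction energy in electronic energy between the minima at the two ends of the path at ωB97M-V/def2-TZVP//B3LYP-D3(BJ)/def2-SVP in the gas phase that comes to 0.9 kcal/mol.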